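I start with the groups. In `C/[CH:1]=[CH:4]/[CH:2]=[O:8]` a methyl group sits on C1, C4 is joined to C2, and C2 carries O8 as an aldehyde. In `C[C:7](C)=[CH:6]c1ccco1` two methyl groups sit on C7 and a furan ring sits on C6. The step as drawn is `C/[CH:1]=[CH:4]/[CH:2]=[O:8].C[C:7](C)=[CH:6]c1ccco1>>C[C@@H:1]1[CH:4]=[CH:2][O:8][C@H:6](c2ccco2)[C:7]1(C)C`. C1-C7 forms. O8-C6 forms. I count the ring in the product: it has six members. C4-C2 rises to a double bond. C1-C4 drops to a single bond. C2-O8 drops to a single bond. C7-C6 drops to a single bond.

As drawn, from left to right, this step is a hetero-Diels-Alder reaction of a heterodiene with an alkene.

What should happen here? The forecaster reasoned that C1 would be the natural site of attack by the alkene. It expected the furan ring to stabilise a cation-like C6. The forecaster thought that O8 would be a weak nucleophile. It expected O8-C6 to trail C1-C7. It expected the ring to close in one stage, with no intermediate. The forecaster pictured C1-C7 past its midpoint at the transition state, with O8-C6 barely begun. The forecaster concluded that the transition state would be central. The forecaster reasoned that the two methyl groups on C7 would raise the barrier. It expected the pairing of an electron-rich alkene with an electron-poor unsaturated aldehyde to hold the barrier down.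

Now I follow the path myself. Unless the sentence names something else, read every energy as electronic energy at B3LYP-D3(BJ)/def2-SVP in the gas phase and every barrier as measured from the complex of the two partners. By bond order is meant the Wiberg bond order in the IAO basis, by charge the IAO charge. I watch C1-C7 and O8-C6 on the climb. At 23% of the stretch of the path in which the bonds change, the electronic energy at B3LYP-D3(BJ)/def2-SVP in the gas phase is 24.1 kcal/mol above the complex of the two partners, with C1-C7 at 2.30 Å (bond order 0.20), O8-C6 at 2.36 Å (0.10).

Where does the transition state lie? The transition state comes at 46% of the stretch of the path in which the bonds change. The blind forecast that the transition state would be central holds: the two forming bonds have made 42% of their change in bond order at the transition state, on average: by that measure (under 40% early, over 60% late) it is central; where it lies on the way, in per cent of the stretch, is another measure.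

How high is the climb? The calculation arrives at a barrier of 34.9 kcal/mol at ωB97M-V/def2-TZVP//B3LYP-D3(BJ)/def2-SVP in the gas phase, in electronic energy, above the complex of the two partners. Beside it stands a barrier of 30.5 kcal/mol at B3LYP-D3(BJ)/def2-SVP in the gas phase, in electronic energy, above the complex of the two partners. The blind forecast of 18.0 kcal/mol for the barrier in electronic energy above the complex of the two partners at B3LYP-D3(BJ)/def2-SVP in the gas phase was 12.5 kcal/mol too low.

Do the two new bonds change together or one after the other? The blind forecast that C1-C7 would change before O8-C6 along the path holds: along the path O8-C6 lags behind C1-C7. C1-C7 reaches half of its change at 43% of the stretch of the path in which the bonds change. O8-C6 reaches half of its change at 64% of that stretch.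

In how many stages does the change run? The blind forecast that the path would run in one stage holds: along the path the bonds change in one stage.

I return to C1-C7 and O8-C6 once more. At 77% of the stretch of the path in which the bonds change, the electronic energy at B3LYP-D3(BJ)/def2-SVP in the gas phase is 18.3 kcal/mol above the complex of the two partners, with C1-C7 at 1.63 Å (bond order 0.89), O8-C6 at 1.88 Å (0.61). At 77% of that stretch the path is not yet at its end: the energy there lies 30.7 kcal/mol above the minimum at the product end of the path. The step has a -12.4 kcal/mol reaction energy at B3LYP-D3(BJ)/def2-SVP in the gas phase, in electronic energy, between the minima at the two ends of the path.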